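`C[Si](C)(C)[N:3]=[N+:4]=[N-:6].C[C:2](C)=[CH2:9]>>C[Si](C)(C)[N:3]1[N:4]=[N:6][C:2](C)(C)[CH2:9]1`

`C[Si](C)(C)[N:3]=[N+:4]=[N-:6].CO[C:2](C)=[CH2:9]>>CO[C@:2]1(C)[N:6]=[N:4][N:3]([Si](C)(C)C)[CH2:9]1`

The two reactions drawn here belong to one class: read from left to right, each is a 1,3-dipolar cycloaddition of an azide to an alkene.

The azide is the same in the methyl member and in the methoxy member: trimethylsilyl azide, a chain of three nitrogens, N3, N4 and N6, with the silicon of the trimethylsilyl group attached to N3 and N6 at the free terminus. The alkene partner in each has a carbon-carbon double bond, C2-C9, in which C9 is an unsubstituted methylene end and C2 carries two groups. In both reactions N3-C9 forms and N6-C2 forms, joining the two ends of the azide chain to the two alkene carbons. N3-N4 drops to a single bond, C9-C2 drops to a single bond, and no bond breaks. One of the groups on C2 is a methyl group in both members. The other is the group that is changed: a second methyl group in the methyl member, whose alkene is isobutene, and a methoxy group, attached through its oxygen, in the methoxy member. This group sits directly on an atom at which a new bond forms. Each product is a five-membered ring of N3, N4, N6, C2 and C9, with a double bond between N4 and N6 and the trimethylsilyl group on N3.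

The geometries come from B3LYP-D3(BJ)/def2-SVP for both levels; all barriers here are electronic energies in the gas phase; for either member a barrier is the height above the separated molecules; gaps of 1.0 kcal/mol or less are left uncalled.

At B3LYP/def2-SVP one finds a barrier of 26.2 kcal/mol for the methyl member and of 31.9 kcal/mol for the methoxy member: the methyl member has the lower one, by 5.7 kcal/mol.

For the methyl member the barrier at B3LYP-D3(BJ)/def2-SVP is 18.9 kcal/mol, for the methoxy member it is 23.5 kcal/mol: the two lie 4.6 kcal/mol apart, and the methyl member has the lower barrier.

The barriers move by -7.3 kcal/mol for the methyl member and by -8.4 kcal/mol for the methoxy member between B3LYP/def2-SVP and B3LYP-D3(BJ)/def2-SVP: the gap (the methoxy member's barrier less the methyl member's) goes from +5.7 kcal/mol to +4.6 kcal/mol and so moves by 1.1 kcal/mol.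

Taking the counted pairs of the class together, 490 pairs of 505 reactions, the median size of a barrier's move is 7.5 kcal/mol, that of a gap's move 0.6 kcal/mol; 1.3 kcal/mol or less holds for eight of ten gaps; of the 267 pairs whose gap is called at B3LYP/def2-SVP, the order is kept at B3LYP-D3(BJ)/def2-SVP by 218, turned round by 1 and too close to call for 48; this pair is among those counted.

For a further pair of this class, what the gap is at B3LYP/def2-SVP serves as the estimate at B3LYP-D3(BJ)/def2-SVP, and 1.3 kcal/mol is what eight of ten keep within; against a gap's 0.6 kcal/mol, a barrier's own median move is 7.5 kcal/mol: twice as much or more; none of these numbers says how accurate either level is.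

For this pair the gap's move is 1.1 kcal/mol: within the 1.3 kcal/mol of eight in ten; and the order stands: the lower barrier is the methyl member's at B3LYP/def2-SVP and at B3LYP-D3(BJ)/def2-SVP.

How often such an estimate holds was counted on some computed cases of the class; for further cases it may hold less often.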